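Question: for the step `Fc1c(F)c(F)c([C:5]#[N+:3][S-:6])c(F)c1F.C[C:2]#[C:9]C=O>>C[c:2]1[s:6][n:3][c:5](-c2c(F)c(F)c(F)c(F)c2F)[c:9]1C=O`, how high is the barrier at each of four levels of theory, and how far apart do those numbers lie?

Two bonds have to be made, C5-C9 and S6-C2. None has to be broken outright: C5-N3 and C9-C2 are drawn as triple bonds on the left and stand as ring bonds on the right. As drawn, from left to right, this step is a 1,3-dipolar cycloaddition of a nitrile sulfide to an alkyne. In the nitrile sulfide, C5 carries the pentafluorophenyl group, N3 the formal positive charge and S6 the formal negative charge. In the alkyne, C2 carries the methyl group and C9 the aldehyde group. C5 joins C9 and S6 joins C2, so a five-membered ring of S6, N3, C5, C9 and C2 closes.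

The saddle point of this step and the minima on both sides were optimised at B3LYP-D3(BJ)/def2-SVP, and each further level is a single point on those geometries. Two things are open. What barrier does each level give for this saddle point? And how far does each single point lie from the geometry's own level?

Here energies are given in electronic energy at B3LYP-D3(BJ)/def2-SVP in the gas phase, unless something else is named, and a barrier is counted from the separated molecules. The starting value for this saddle point is a 2.9 kcal/mol barrier in electronic energy above the separated molecules at B3LYP-D3(BJ)/def2-SVP in the gas phase. The first single point gives a 3.6 kcal/mol barrier in electronic energy above the separated molecules at B3LYP-D3(BJ)/6-31G(d)//B3LYP-D3(BJ)/def2-SVP in the gas phase. The second yields a 7.1 kcal/mol barrier in electronic energy above the separated molecules at M06-2X/6-31G(d)//B3LYP-D3(BJ)/def2-SVP in the gas phase. The third comes out as a 5.7 kcal/mol barrier in electronic energy above the separated molecules at ωB97M-V/def2-TZVP//B3LYP-D3(BJ)/def2-SVP in the gas phase.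

Now the two sides of the step, in the same order of levels. For the ring product against the reactants, the geometry's own level yields a -82.9 kcal/mol reaction energy in electronic energy between the separate, relaxed molecules of the two sides at B3LYP-D3(BJ)/def2-SVP in the gas phase. The first single point gives a -83.7 kcal/mol reaction energy in electronic energy between the separate, relaxed molecules of the two sides at B3LYP-D3(BJ)/6-31G(d)//B3LYP-D3(BJ)/def2-SVP in the gas phase. The second comes to a -87.6 kcal/mol reaction energy in electronic energy between the separate, relaxed molecules of the two sides at M06-2X/6-31G(d)//B3LYP-D3(BJ)/def2-SVP in the gas phase. The third stands at a -91.9 kcal/mol reaction energy in electronic energy between the separate, relaxed molecules of the two sides at ωB97M-V/def2-TZVP//B3LYP-D3(BJ)/def2-SVP in the gas phase.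

Then come the shifts of the barrier, each taken against the geometry's own level. Going from B3LYP-D3(BJ)/def2-SVP to B3LYP-D3(BJ)/6-31G(d)//B3LYP-D3(BJ)/def2-SVP, in electronic energy in the gas phase, moves the barrier, counted from the separated molecules, by 0.6 kcal/mol, which counts as about the same. For the second single point, going from B3LYP-D3(BJ)/def2-SVP to M06-2X/6-31G(d)//B3LYP-D3(BJ)/def2-SVP, in electronic energy in the gas phase, raises the barrier, counted from the separated molecules, by 4.1 kcal/mol. For the third, going from B3LYP-D3(BJ)/def2-SVP to ωB97M-V/def2-TZVP//B3LYP-D3(BJ)/def2-SVP, in electronic energy in the gas phase, raises the barrier, counted from the separated molecules, by 2.8 kcal/mol.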